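Bonds to make and break, by atom label, start from this drawing: `N[C:5](O)=[CH2:4].C[CH2:6][CH2:8]N>>C/[CH:6]=[CH:8]/N.N[CH:5](O)[CH3:4]`. What changes in this step is this: two carbon-hydrogen bonds form, two carbon-hydrogen bonds break, a carbon-carbon single bond becomes a double bond and a carbon-carbon double bond becomes a single bond; the class of this step holds steps that start from two molecules, taken from a public data set and computed anew, that share one pattern of such changes with it. The class takes in which changing bonds share an atom and leaves out all else in a structure; in size the members go up to 10 non-hydrogen atoms.

By label: C5-H6 and C4-H8 form, H6-C6 and H8-C8 break, C8-C6 rises to a double bond and C5-C4 drops to a single bond. One molecule is aminoethenol, a two-carbon alkene: C5 carries an amino group and a hydroxyl group and is double-bonded to C4, a terminal methylene carbon with two hydrogens. The other is propylamine, a saturated three-carbon chain with its amino group at one end. C8 is the carbon bearing that amino group, along with H8 and a second hydrogen. C6 is the middle carbon of the chain, bonded to C8 and to the terminal methyl group, and it bears H6 and a second hydrogen. At the saddle point the reacting atoms form a ring of six atoms: C5, C4, H8, C8, C6 and H6. The new alkene has its double bond between C8 and C6, with C8 bearing the amino group and one hydrogen, and C6 the methyl group and one hydrogen. In the other product C5 is a saturated carbon that holds the former H6, and C4 is a methyl carbon that holds the former H8.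

Measured from the separated molecules, the two barriers share one level, B3LYP-D3(BJ)/def2-SVP in the gas phase, which also gave geometries and harmonic frequencies; in this class two molecules meet at the saddle point. The energy that vibrations keep at absolute zero, the zero-point energy, differs between starting point and saddle point: that difference is added to the electronic barrier. With zero-point energy the barrier of this step reads 47.5 kcal/mol, in electronic energy 51.1 kcal/mol: they differ by the correction, -3.6 kcal/mol. The class is counted over 74 steps: their median correction is -3.3 kcal/mol, and four in five of them fall between -4.0 kcal/mol and -2.7 kcal/mol; the step told here lies inside that range. To estimate a further step of this class, take 3.3 kcal/mol off its electronic barrier and expect to be within 0.7 kcal/mol, as for at least four in five counted steps. Here: 51.1 kcal/mol less 3.3 kcal/mol leaves 47.8 kcal/mol, against 47.5 kcal/mol computed: 0.3 kcal/mol apart, inside the margin. With the geometries unchanged, a better level, ωB97M-V/def2-TZVP, gives this step an electronic barrier of 61.3 kcal/mol.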